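`C/[N:9]=[N+:8](\C)[N-:2]C(=O)C(F)(F)F.CO[C:4]#[C:6]C>>CO[C:4]1=[C:6](C)[N:9](C)[N:8](C)[N:2]1C(=O)C(F)(F)F`

`COC(=O)[N-:2]/[N+:8](C)=[N:9]/C.CO[C:4]#[C:6]C>>COC(=O)[N:2]1[N:8](C)[N:9](C)[C:6](C)=[C:4]1OC`

One class holds both reactions shown: taken from left to right as drawn, either one is a 1,3-dipolar cycloaddition of an azimine to an alkyne.

The single change between the two structures is the group on N2: trifluoroacetyl in the trifluoroacetyl member, methoxycarbonyl in the methoxycarbonyl member. On the left-hand side of each reaction stand two separate molecules. One is the azimine, a chain of three nitrogens in which N2 bears the varied group and a negative formal charge, N8 bears a methyl group and a positive formal charge, and N9 bears a methyl group and is joined to N8 by a double bond. The other is the alkyne, with a methoxy group on C4 and a methyl group on C6. On the right-hand side of each stands one neutral molecule with a five-membered ring of N2, N8, N9, C6 and C4. The ring has two bonds that the left-hand side lacks: N9-C6 and N2-C4 form. No bond breaks as drawn: N9-N8 drops to a single bond, and C6-C4 drops from a triple to a double bond. The formal charges on N2 and N8 are gone. In both members the varied group is attached to N2 through its carbonyl carbon on each side of the reaction, so it stands directly on an atom whose bonds change, and N2-C4 is a new bond at that very atom. The part that differs, a trifluoromethyl group or a methoxy group, stands on the carbonyl carbon, one atom removed from N2.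

Which member has the lower, that is the more negative, reaction energy is said only for differences above 1.0 kcal/mol; the level B3LYP-D3(BJ)/def2-SVP and electronic energy are common to the four reaction energies; the structures of reactants and products were optimised once, in the gas phase, and both media use them; a reaction energy is, for both members, the difference between the separate, relaxed molecules of the two sides, left-hand side subtracted from right-hand side. For the reaction energy in the gas phase the calculation returns -70.6 kcal/mol for the trifluoroacetyl member and -69.9 kcal/mol for the methoxycarbonyl member: too close to call, the difference being 0.7 kcal/mol. The reaction energies in a conductor-like polarizable continuum model of acetonitrile are -61.1 kcal/mol (the trifluoroacetyl member) and -62.8 kcal/mol (the methoxycarbonyl member): a difference of 1.7 kcal/mol, and the methoxycarbonyl member lies lower. Subtracting the trifluoroacetyl member's reaction energy from the methoxycarbonyl member's gives the energy of a formal exchange: the methoxycarbonyl member's reaction forwards, the trifluoroacetyl member's backwards. The step from the gas phase to the conductor-like model of acetonitrile changes the reaction energy of the trifluoroacetyl member by +9.5 kcal/mol and that of the methoxycarbonyl member by +7.1 kcal/mol; that takes the difference from +0.7 kcal/mol to -1.7 kcal/mol: a change of 2.4 kcal/mol. The count for this class covers 570 pairs built from 377 reactions: this change of medium shifts a reaction energy by 6.7 kcal/mol and the difference within a pair by 1.4 kcal/mol, median sizes; in eight pairs out of ten the difference changes by at most 3.1 kcal/mol; a lower member is named in the gas phase in 447 pairs; in the conductor-like model of acetonitrile that member stays lower in 399, gives way in 4, and the call is too close in 44; this pair is one of the pairs counted for the class. For one more pair from the class, carry the difference in the gas phase over unchanged; eight times out of ten the difference in the conductor-like model of acetonitrile lies within 3.1 kcal/mol of that; the ranking is kept in 399 of 447 ranked pairs; for a single reaction energy the median shift is 6.7 kcal/mol: at least twice a difference's 1.4 kcal/mol; the accuracy of the continuum model is not what these counts test. This pair's own difference changes by 2.4 kcal/mol between the two settings, within the rule's 3.1 kcal/mol; and a ranking is possible in the conductor-like model of acetonitrile (the methoxycarbonyl member lower) but not in the gas phase.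

How often such an estimate holds was counted on some computed cases of the class; for further cases it may hold less often.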